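`C=C[C:8]#[N+:6][O-:5].CS(=O)(=O)/[N:4]=[CH:1]/C`

The carbon C8 of the nitrile oxide carries a vinyl group and is bonded to N6, which bears the formal positive charge; O5, bonded to N6, bears the formal negative charge. The imine partner has a methanesulfonyl group on its nitrogen N4, while C1 at the other end of the double bond carries a methyl group and a hydrogen. The reaction as drawn is `C=C[C:8]#[N+:6][O-:5].CS(=O)(=O)/[N:4]=[CH:1]/C>>C=C[C:8]1=[N:6][O:5][C@@H:1](C)[N:4]1S(C)(=O)=O`. Reading across the arrow, C8 becomes joined to N4 and O5 to C1, so a ring of five atoms closes. Two new bonds form, C8-N4 and O5-C1. N4-C1 drops to a single bond, and C8-N6, drawn triple on the left, is drawn double on the right. The step drawn here, read from left to right, is a 1,3-dipolar cycloaddition of a nitrile oxide to an imine.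

Between the two sides lies a saddle point at which the reacting atoms form a ring of five atoms. This saddle point and the minima on both sides were optimised at B3LYP-D3(BJ)/def2-SVP, and every other level discussed here is a single point on those structures. Two questions remain open. How high is the barrier at each level, and how far does each number stand from the one at the level of the optimisation? The level is B3LYP-D3(BJ)/def2-SVP in the gas phase, the energies are given in electronic energy and a barrier is counted from the separated molecules, unless something else is named. For the barrier, one set of structures, the saddle point and the minima on both sides as optimised at B3LYP-D3(BJ)/def2-SVP, gives a barrier in electronic energy above the separated molecules in the gas phase of 4.4 kcal/mol at B3LYP-D3(BJ)/def2-SVP, 13.1 kcal/mol at B3LYP/6-31G(d), 12.9 kcal/mol at B3LYP/def2-SVP, 7.9 kcal/mol at M06-2X/6-31G(d), 11.2 kcal/mol at ωB97X-D/6-311+G(d,p) and 8.4 kcal/mol at ωB97X-D/def2-SVP.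

Now the reaction energies. The reference value is a -38.6 kcal/mol reaction energy between the separate, relaxed molecules of the two sides, in electronic energy at B3LYP-D3(BJ)/def2-SVP in the gas phase. The next two single points give a -29.6 kcal/mol reaction energy between the separate, relaxed molecules of the two sides, in electronic energy at B3LYP/6-31G(d)//B3LYP-D3(BJ)/def2-SVP in the gas phase and a -29.5 kcal/mol reaction energy between the separate, relaxed molecules of the two sides, in electronic energy at B3LYP/def2-SVP//B3LYP-D3(BJ)/def2-SVP in the gas phase. The single point after them comes to a -45.6 kcal/mol reaction energy between the separate, relaxed molecules of the two sides, in electronic energy at M06-2X/6-31G(d)//B3LYP-D3(BJ)/def2-SVP in the gas phase. The remaining two come to a -39.4 kcal/mol reaction energy between the separate, relaxed molecules of the two sides, in electronic energy at ωB97X-D/6-311+G(d,p)//B3LYP-D3(BJ)/def2-SVP in the gas phase and a -44.2 kcal/mol reaction energy between the separate, relaxed molecules of the two sides, in electronic energy at ωB97X-D/def2-SVP//B3LYP-D3(BJ)/def2-SVP in the gas phase.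

The second question concerns the barrier alone, taken one single point at a time. To begin with, in electronic energy in the gas phase, the change from B3LYP-D3(BJ)/def2-SVP to B3LYP/6-31G(d)//B3LYP-D3(BJ)/def2-SVP raises the barrier, counted from the separated molecules, by 8.7 kcal/mol. With the basis set exchanged, in electronic energy in the gas phase, the change from B3LYP-D3(BJ)/def2-SVP to B3LYP/def2-SVP//B3LYP-D3(BJ)/def2-SVP raises the barrier, counted from the separated molecules, by 8.5 kcal/mol. For a different functional, in electronic energy in the gas phase, the change from B3LYP-D3(BJ)/def2-SVP to M06-2X/6-31G(d)//B3LYP-D3(BJ)/def2-SVP raises the barrier, counted from the separated molecules, by 3.5 kcal/mol. A further functional appears in two basis sets, and for the one, in electronic energy in the gas phase, the change from B3LYP-D3(BJ)/def2-SVP to ωB97X-D/6-311+G(d,p)//B3LYP-D3(BJ)/def2-SVP raises the barrier, counted from the separated molecules, by 6.8 kcal/mol. For the other, in electronic energy in the gas phase, the change from B3LYP-D3(BJ)/def2-SVP to ωB97X-D/def2-SVP//B3LYP-D3(BJ)/def2-SVP raises the barrier, counted from the separated molecules, by 4.0 kcal/mol.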